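A: Take `[S:3](C)[c:7]1nn([c:4]([NH2:8])[c:2]1-[c:5]1[cH:9]ccc[c:1]1F)-c1c(cc(C(F)(F)F)cc1Cl)Cl`, molecule A: a pyrazole ring and a benzene ring joined by the single bond C2-C5, with a further benzene ring, carrying two chlorines and a trifluoromethyl group, on a ring nitrogen of the pyrazole.

B: Then `c1(=O)[nH]c2[c:17]([c:14]([c:13]1[NH2:10])-[c:12]1[cH:16]ccc[c:19]1[F:18])[cH:15]c(cc2)Cl`, molecule B: a pyridone ring, fused to a chlorinated benzene ring, joined to a fluorinated benzene ring by the single bond C14-C12.

A: The step, each time, is a rotation around the bond linking two aromatic rings, through the flat form.

B: What supplied the numbers?

A: The neural network potential OrbMol v2 supplied both energies and geometries.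

B: What flanks the axis in the first drawing?

A: Around C2-C5 of molecule A, C4 bears an amino group, C7 bears a sulfur substituent, C9 bears a hydrogen and C1 bears a fluorine. Going through the plane brings C7 of molecule A past C9 and C4 past C1.

B: And in the second drawing?

A: Next to the axis of molecule B, C13 bears an amino group, C17 belongs to a fused ring, C19 bears a fluorine and C16 bears a hydrogen. At the saddle point C13 of molecule B faces C16 and C17 faces C19.

B: Then each axis has an amino group on a neighbouring carbon of one ring and a fluorine on the other ring, and the sulfur substituent of molecule A stands where molecule B has its fused ring.

A: These molecules differ in more than the groups beside the axis.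

B: How do the two ring planes move?

A: The angle between the two ring planes of molecule A is about 45° before the turn, 0° in the transition structure and about 45° after the turn. The angle between the two ring planes of molecule B reads 13° in the transition structure, against about 70° before the turn and about 70° after the turn.

B: What meets at the edges of the first turn?

A: Where C7 of molecule A passes C9, the nearest approach is S3···H9 at 2.25 Å. The group joined through C4-N8 of molecule A turns as well.

B: And at the edges of the second?

A: On the edge where C13 of molecule B faces C16, the closest contact at the transition state is H10···H16 at 2.07 Å. Where C17 of molecule B passes C19, the nearest approach is H15···F18 at 2.02 Å. The torsion C13-C14-C12-C19 of molecule B is 173° at the saddle point. C14-C12 of molecule B moves from 1.49 Å through 1.51 Å at the saddle to 1.49 Å. The angle C13-C14-C12 of molecule B goes from 120° before the turn to 121° in the transition structure and to 119° after the turn.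

B: What about the energies?

A: The zero is the starting form, in gas-phase electronic energy.

B: The calculation returns a barrier of 6.8 kcal/mol for molecule A and a saddle point 24.0 kcal/mol above the start for molecule B.

A: One starting conformer of each molecule was followed.

B: How do the two ends of each turn compare?

A: End minus start of molecule A is 0.3 kcal/mol, too little to call one the lower. The end minus the start of molecule B is 0.3 kcal/mol, too little to call one the lower.

B: Which energies stand behind these numbers?

A: The potential stands in for ωB97M-V/def2-TZVPD.

B: How many ways over the top did we follow?

A: Each molecule has a single computed saddle point here, and others may exist.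

B: And with the two barriers set side by side?

A: Molecule A passes over a barrier 17.2 kcal/mol lower than that of molecule B.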